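`[Cl:8][C:2][Cl:9].COc1ccc(C(C)(C)[C:4]#[CH:3])cc1`

Notes to self on this carbene step. On the alkyne, C3 is the terminal carbon and carries a hydrogen. Its triple-bond partner C4 carries a quaternary carbon, and that carbon has two methyl groups and a methoxyphenyl ring on it. C2 is the carbene carbon, with Cl8 and Cl9 as its substituents. The step as drawn: `[Cl:8][C:2][Cl:9].COc1ccc(C(C)(C)[C:4]#[CH:3])cc1>>COc1ccc(C(C)(C)[C:4]2=[CH:3][C@@:2]2([Cl:8])[Cl:9])cc1`. The step drawn here, read from left to right, is an addition of a singlet carbene to an alkyne (a cyclopropene forms). C2-C3 and C2-C4 are the two bonds that form, and C2, C3 and C4 end up in a three-membered ring that keeps Cl8 and Cl9 on C2.

The forecaster reasoned that C2 would be electrophilic and would reach for the carbon of highest electron density. It reasoned that the quaternary carbon shields C4. It thought the alkyne electrons would lean slightly toward C3. On that picture C2 should draw close to C3 first, and C2-C4 should close later as the carbene swings over. The forecaster argued that carbene additions should have low barriers and that alkynes should still react readily. It assumed that the complex of the two partners would add some stabilization to unwind. The forecaster expected a strongly exothermic step, so the transition state should be early. It pictured one transition state with no intermediate and no shoulder, so the path should run in a single stage.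

For everything below, unless something else is named, an energy here is an electronic energy at B3LYP-D3(BJ)/def2-SVP in the gas phase, and a barrier is counted from the complex of the two partners. Also for later, the bond orders are of Wiberg's kind, in the IAO basis.

Take C2 and its distances to C3 and C4: at 25% of the stretch of the path in which the bonds change the electronic energy at B3LYP-D3(BJ)/def2-SVP in the gas phase is 3.1 kcal/mol above the complex of the two partners, with C2-C3 at 2.70 Å (bond order 0.17), C2-C4 at 2.35 Å (0.16).

Where does the transition state lie? The transition state lies at 34% of the stretch of the path in which the bonds change. The blind forecast that the transition state would be early holds: judged by how far the bond changes have come at the transition state, 24% on average (under 40% early, over 60% late), the transition state is early; the per cent of the stretch says where it lies on the way, which is another measure.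

How high is that pass? The calculation has a 6.8 kcal/mol barrier in electronic energy above the complex of the two partners at ωB97M-V/def2-TZVP//B3LYP-D3(BJ)/def2-SVP in the gas phase. The path's own figure is a 3.5 kcal/mol barrier in electronic energy above the complex of the two partners at B3LYP-D3(BJ)/def2-SVP in the gas phase. The blind forecast of 9.0 kcal/mol for the barrier in electronic energy above the complex of the two partners at B3LYP-D3(BJ)/def2-SVP in the gas phase came out 5.5 kcal/mol too high.

On the sequence of C2-C3 and C2-C4, the blind forecast that C2-C3 would change before C2-C4 along the path has the numbers leaning against it: C2 draws close to C4 first, not to C3 as guessed, and the bond orders, nearly level early on, later put C2-C4 ahead too, though the lead is not wide enough on every measure for a firm call. The forecast that the path would run in one stage holds: along the path the bonds change in one stage.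

Back to C2-C3 and C2-C4 once again: at 97% of the stretch of the path in which the bonds change the electronic energy at B3LYP-D3(BJ)/def2-SVP in the gas phase is 46.3 kcal/mol below the complex of the two partners, with C2-C3 at 1.71 Å (bond order 0.90), C2-C4 at 1.45 Å (1.01). At 97% of that stretch the path is not yet at its end: the energy there lies 21.7 kcal/mol above the minimum at the product end of the path. The whole step comes with a reaction energy of -68.0 kcal/mol in electronic energy between the minima at the two ends of the path at B3LYP-D3(BJ)/def2-SVP in the gas phase.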